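`C/[N:7]=[N+:3](\C)[N-:2]c1ccccc1.C[C:8]#[CH:4]`

A methyl group sits on N7, a second methyl group on N3 and a phenyl ring on N2 of `C/[N:7]=[N+:3](\C)[N-:2]c1ccccc1`, and in `C[C:8]#[CH:4]` a methyl group sits on C8 and a single hydrogen on C4. Both sides of the step, with the reacting atoms labelled, are drawn as `C/[N:7]=[N+:3](\C)[N-:2]c1ccccc1.C[C:8]#[CH:4]>>C[N:7]1[N:3](C)[N:2](c2ccccc2)[C:8](C)=[CH:4]1`. The step drawn here, read from left to right, is a 1,3-dipolar cycloaddition of an azimine to an alkyne. The azimine holds a chain of three nitrogens, N7, N3 and N2, with a double bond between N7 and N3, a positive formal charge on N3 and a negative formal charge on N2. The alkyne is propyne, with its triple bond between C4 and C8. The right-hand side is one neutral molecule, `C[C:8]1=[CH:4][N:7](C)[N:3](C)[N:2]1c1ccccc1`, a five-membered ring of three nitrogens and two carbons. Two bonds are new in it. N7-C4 forms between the methyl-bearing nitrogen at one end of the chain and the alkyne carbon with the hydrogen. N2-C8 forms between the phenyl-bearing nitrogen at the other end and the alkyne carbon with the methyl group. The drawing shows no bond that breaks outright. N7-N3 drops to a single bond, and C4-C8 drops from a triple to a double bond. The new N2-C8 bond puts the phenyl ring and the methyl group of C8 on neighbouring ring atoms, and the new N7-C4 bond puts the hydrogen of C4 beside the methyl-bearing N7. Geometries, harmonic frequencies and energies are all computed at B3LYP-D3(BJ)/def2-SVP in the gas phase; throughout this class two molecules become one; the two reaction energies told here are taken between the separate, relaxed molecules of the two sides, as the product side's energy less the reactant side's; 298.15 K, every species an ideal gas at 1 atm. This step has an electronic reaction energy of -63.9 kcal/mol; in free energy it stands at -47.1 kcal/mol: a correction of +16.8 kcal/mol. By itself the entropy term is +13.5 kcal/mol: of two molecules' translation and rotation only one molecule's is left in the product; the rest of the correction, +3.3 kcal/mol, is zero-point energy and thermal enthalpy. For the 22,021 computed steps of whatever class in which two molecules become one, the largest with 28 non-hydrogen atoms, the corrections have their median at +18.1 kcal/mol; +16.1 kcal/mol to +19.7 kcal/mol holds four in five; without a class to go by, the estimate is the electronic reaction energy plus 18.1 kcal/mol, give or take 2.0 kcal/mol. The margin is too narrow for some kinds of joining, though, whose correction is only about 15 kcal/mol. The 413 steps counted for this class have their median correction at +17.3 kcal/mol, and four in five of the corrections lie between +15.5 kcal/mol and +18.9 kcal/mol; the step told here stands inside that range. For a further step of the class: add 17.3 kcal/mol to its electronic reaction energy to obtain the one in free energy; margin 1.8 kcal/mol, that range's farthest reach from its median; it is the correction's spread that the margin measures: how accurate the reaction energy is at this level is another matter. On this step, by the count of molecules alone, -63.9 kcal/mol plus 18.1 kcal/mol gives -45.8 kcal/mol, 1.3 kcal/mol from the computed -47.1 kcal/mol: inside the count's margin of 2.0 kcal/mol. The class's rule yields -63.9 kcal/mol plus 17.3 kcal/mol, that is -46.6 kcal/mol, and leaves 0.5 kcal/mol to the computed -47.1 kcal/mol: inside the class's margin of 1.8 kcal/mol; on this step the class's rule is the closer of the two.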